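Let us start with what the board shows. We have a five-membered ring, `CN1[CH2:9][CH:7]=[C:6](c2cccc(C(F)(F)F)c2)[CH2:1]1`, and the ring nitrogen carries a methyl group. That nitrogen is bonded to C9 and to C1, the two methylene carbons of the ring. The other ring neighbour of C9 is C7, the other ring neighbour of C1 is C6, and C7 and C6 share the one double bond in the ring. C6 bears the aryl group, a phenyl ring with a trifluoromethyl group in the meta position, while C7 bears only a hydrogen.

What has to change? H9 sits on C9 and H1 sits on C1. H9-C9 and C1-H1 break and H9-H1 forms, so the two hydrogens leave the ring as dihydrogen. Within the ring, C9-C7 rises to a double bond, C6-C1 rises to a double bond, and C7-C6 drops to a single bond.

As drawn, from left to right, this step is a loss of dihydrogen from a five-membered ring (a 1,4-elimination across the ring).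

One convention for the board: by bond order is meant the Wiberg bond order in the IAO basis.

Take first what a forecaster would make of these structures. The forecaster reasoned that nothing would be left behind as an intermediate, so that a single transition state should carry the whole step in one concerted stage. The forecaster argued that two strong carbon-hydrogen bonds would have to stretch before the long hydrogen-hydrogen contact paid anything back. It reasoned that the ring nitrogen should help somewhat by lending electron density to both methylene carbons. The gain from the finished ring was expected to arrive only late on the path, and it was expected to lower the climb moderately. The forecaster judged that these costs and gains would fix a single figure for the barrier.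

The forecaster reasoned that the two breaking bonds would differ slightly. The aryl ring on C6 should delocalize the developing pi character as C1-H1 loosens, whereas C9 would have only C7 beside it. The forecaster expected C1-H1 to lengthen slightly ahead of H9-C9. Bond breaking and bond making should stay in balance, and the transition state should then sit midway between the two ends.

Now we turn to the calculation, and we need to agree on how to read its energies. Barriers are counted from the minimum at the reactant end of the path; unless something else is named they are given in electronic energy, in the gas phase, at B3LYP-D3(BJ)/def2-SVP.

We walk from the reactant end with our eyes on three contacts: the two carbon-hydrogen bonds that must break and the hydrogen-hydrogen bond that must form. We stop on the climb and look at the hydrogens H1 and H9 and at the carbons that hold them. 26% into the stretch of the path in which the bonds change, the electronic energy at B3LYP-D3(BJ)/def2-SVP in the gas phase stands at 42.7 kcal/mol above the minimum at the reactant end of the path; H9-H1 is 1.28 Å long (bond order 0.24), H9-C9 is 1.42 Å long (0.62), C1-H1 is 1.39 Å long (0.64).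

Where does the top of the climb lie? The transition state comes at 36% of the stretch of the path in which the bonds change. At that transition state the calculation finds a barrier in electronic energy above the minimum at the reactant end of the path at B3LYP-D3(BJ)/def2-SVP in the gas phase that comes to 45.6 kcal/mol. Beside it stands a barrier in electronic energy above the minimum at the reactant end of the path at ωB97M-V/def2-TZVP//B3LYP-D3(BJ)/def2-SVP in the gas phase that comes to 47.9 kcal/mol. The blind forecast of 50.0 kcal/mol for the barrier in electronic energy above the minimum at the reactant end of the path at B3LYP-D3(BJ)/def2-SVP in the gas phase was 4.4 kcal/mol too high. On the position of the saddle point, the blind forecast that the transition state would be central holds: judged by how far the bond changes have come, the transition state is central.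

Next we ask about the two carbon-hydrogen bonds. Do they move one after the other, or as a pair? H9-C9 is half changed at 36% of the stretch of the path in which the bonds change, and C1-H1 is half changed at 37% of that stretch. At the transition state, H9-C9 and C1-H1 are about equally far along. Turning to the sequence, the blind forecast that C1-H1 would change before H9-C9 along the path does not hold: along the path H9-C9 and C1-H1 change together.

And the forming contact, how does it go with each of them? Along the path H9-C9 and H9-H1 change together, and along the path C1-H1 and H9-H1 change together. The blind forecast that the path would run in one stage holds: the path runs in one stage.

Past the top, we look once more at the same three contacts. 49% into the stretch of the path in which the bonds change, the electronic energy at B3LYP-D3(BJ)/def2-SVP in the gas phase stands at 41.1 kcal/mol above the minimum at the reactant end of the path; H9-H1 is 0.91 Å long (bond order 0.64), H9-C9 is 1.66 Å long (0.26), C1-H1 is 1.63 Å long (0.27). The point at 49% of that stretch is not the path's end: its energy stands 38.4 kcal/mol above the minimum at the product end of the path. The calculation gives a reaction energy of 2.7 kcal/mol in electronic energy between the minima at the two ends of the path at B3LYP-D3(BJ)/def2-SVP in the gas phase.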